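What happens in this step, bond by bond, and how high is its barrier?

Let us read the groups off the drawing: `c1ccc(C/[N:1]=[CH:2]/[CH:6]=[CH:5]\[O:7][SiH3:3])cc1>>c1ccc(C[N:1]([SiH3:3])/[CH:2]=[CH:6]\[CH:5]=[O:7])cc1`.

The step drawn here, read from left to right, is a 1,5-shift of a silyl group from oxygen to nitrogen.

Start at the nitrogen end of the reactant. N1 bears a benzyl group, which is a methylene carbon joined to an unsubstituted phenyl ring, and N1 is joined to C2 by a double bond. C2 carries one hydrogen and a single bond to C6. C6 carries one hydrogen and a double bond to C5. C5 carries one hydrogen and a single bond to O7. O7 bears the silyl group, whose silicon atom Si3 has three hydrogens on it. The reacting atoms therefore form an open chain, N1, C2, C6, C5, O7, with Si3 on the oxygen end and the benzyl group on the nitrogen end. C2, C6 and C5 hold hydrogen as their only substituent, and neither side of the reaction carries a formal charge.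

Now the changes, read from the two drawings. O7-Si3 breaks and N1-Si3 forms. N1-C2 drops to a single bond, and C6-C5 drops to a single bond as well. C2-C6 rises to a double bond, and C5-O7 rises to a double bond. The new product has N1 bearing Si3, the benzyl group and C2, all through single bonds, while O7 is now a carbonyl oxygen on C5. The three hydrogens on Si3, the hydrogens on the chain and the benzyl group are the same on both sides.

Counted from the reactant at its lowest located minimum; in this class one molecule passes through the saddle point; all at B3LYP-D3(BJ)/def2-SVP in the gas phase, the geometries and harmonic frequencies too.

The energy that vibrations keep at absolute zero, the zero-point energy, differs between starting point and saddle point: that difference is added.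

The barrier goes from 2.1 kcal/mol in electronic energy to 2.3 kcal/mol with zero-point energy: by +0.2 kcal/mol.

Over 46 counted reactions of the class: a median of +0.5 kcal/mol, +0.3 kcal/mol to +0.9 kcal/mol for four in five.

A margin of 0.4 kcal/mol around the electronic barrier plus 0.5 kcal/mol took in at least four in five of these reactions: keep it for a further reaction.

2.1 kcal/mol plus 0.5 kcal/mol makes 2.6 kcal/mol; computed: 2.3 kcal/mol; the gap, 0.3 kcal/mol, lies inside the margin.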